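Study notes, structures first: `CC(C)/[CH:3]=[S+:5]/[O-:1].c1ccc([C:6]#[CH:4])nc1>>CC(C)[C@H:3]1[S:5][O:1][CH:4]=[C:6]1c1ccccn1`. On the left partner, C3 carries an isopropyl group and one hydrogen and is drawn double-bonded to S5, which has a formal positive charge; O1 hangs on S5 with a formal negative charge. On the right partner, the triple bond runs between C6 and C4. C4 is the terminal carbon with its one hydrogen, and C6 carries a pyridine ring, attached through the ring carbon next to the ring nitrogen. The step drawn here, read from left to right, is a 1,3-dipolar cycloaddition of a sulfine (a thiocarbonyl oxide) to an alkyne.

Now the connectivity. In the drawn product the ring runs C3, S5, O1, C4, C6 and back to C3, a five-membered ring. Two bonds form: C3-C6 joins the isopropyl-bearing carbon to the pyridine-bearing carbon, and O1-C4 joins the oxygen to the terminal carbon. So the two substituents end up on neighbouring ring carbons. C3-S5 drops to a single bond. C6-C4 is drawn triple on the left and double on the right, the one double bond of the new ring. S5-O1 is drawn single on both sides. The formal charges on sulfur and oxygen are gone in the drawn product, and C3 is a stereocentre there.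

A few things are open. Where on the path does the transition state lie? How high is it? Do C3-C6 and O1-C4 change together or one after the other? And what does the whole step come to in energy?

Conventions for these notes: what follows is electronic energy at B3LYP-D3(BJ)/def2-SVP in the gas phase wherever nothing else is named, with each barrier counted from the complex of the two partners. For the bonds, bond orders are Wiberg bond orders in the IAO basis and charges are IAO charges.

Now along the path, from the reactant end. The two things to watch are the gaps that become the new ring bonds, C3-C6 and O1-C4, each with its length and bond order. Take a point on the climb and look at those two gaps. 26% into the stretch of the path in which the bonds change, the electronic energy at B3LYP-D3(BJ)/def2-SVP in the gas phase stands at 15.2 kcal/mol above the complex of the two partners; C3-C6 is 2.47 Å long (bond order 0.17), O1-C4 is 2.08 Å long (0.27).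

Next, the top of the climb. The transition state comes at 34% of the stretch of the path in which the bonds change, and judged by how far the bond changes have come, the transition state is early. The climb to it comes out as a 16.4 kcal/mol barrier in electronic energy above the complex of the two partners at B3LYP-D3(BJ)/def2-SVP in the gas phase. Right beside it stands a 25.0 kcal/mol barrier in electronic energy above the complex of the two partners at ωB97M-V/def2-TZVP//B3LYP-D3(BJ)/def2-SVP in the gas phase.

Next, the timing of each new bond, taken along the same stretch. C3-C6 reaches half of its change at 49% of the stretch of the path in which the bonds change, and O1-C4 reaches half of its change at 44% of that stretch. Along the path the bonds change in one stage.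

Past the top, look again at the two gaps: C3-C6 between the carbons that carry the two substituents, O1-C4 between the oxygen and the terminal carbon. 51% into the stretch of the path in which the bonds change, the electronic energy at B3LYP-D3(BJ)/def2-SVP in the gas phase stands at 8.0 kcal/mol above the complex of the two partners; C3-C6 is 2.17 Å long (bond order 0.54), O1-C4 is 1.72 Å long (0.72). The point at 51% of that stretch is not the path's end: its energy stands 70.1 kcal/mol above the minimum at the product end of the path. The calculation gives a -62.1 kcal/mol reaction energy in electronic energy between the minima at the two ends of the path at B3LYP-D3(BJ)/def2-SVP in the gas phase. The def2-SVP basis is too small for the bonds of oxidised sulfur. B3LYP-D3(BJ)/def2-SVP puts this step's reaction energy too low: on the same geometries ωB97M-V/def2-TZVP gives -50.9 kcal/mol.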